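`CC[N+:2](=[CH2:5])[O-:6].C/[CH:7]=[CH:9]/[N+](=O)[O-]`

Which bonds between C5, C7, C9 and O6 have to be made and broken in `CC[N+:2](=[CH2:5])[O-:6].C/[CH:7]=[CH:9]/[N+](=O)[O-]>>CC[N:2]1[CH2:5][C@@H:7](C)[C@H:9]([N+](=O)[O-])[O:6]1`? The step drawn here, read from left to right, is a 1,3-dipolar cycloaddition of a nitrone to an alkene. Take the left side: what do you have there? The first molecule is the nitrone. N2 carries an ethyl group and a formal positive charge, it is double-bonded to the methylene carbon C5, and it is single-bonded to O6, which carries the formal negative charge. The second molecule is a trans alkene, with the double bond between C7 and C9. C7 bears a methyl group and one hydrogen; C9 bears a nitro group and one hydrogen. Now the right side: what stands there? You have one molecule, an isoxazolidine, a saturated ring of five atoms with no formal charge on any ring atom. Which bonds are new? C5-C7 forms, joining the methylene end of the nitrone to the methyl-bearing alkene carbon. O6-C9 forms, joining the oxygen to the nitro-bearing carbon. And what is gone? C5-N2 drops to a single bond, and C7-C9 drops to a single bond; no atom leaves. On the product side, C7 and C9 are stereocentres, each drawn with a defined configuration. The energies are electronic, in the gas phase; reaction energies are differences between the separate, relaxed molecules of the two sides; the geometries come from B3LYP-D3(BJ)/def2-SVP and stay the same at both levels. At B3LYP-D3(BJ)/def2-SVP this step's reaction energy is -33.4 kcal/mol; at ωB97M-V/def2-TZVP it is -36.7 kcal/mol: a shift of -3.3 kcal/mol. Over 482 counted steps of this class, the median shift is -3.8 kcal/mol and eight of ten fall between -6.0 kcal/mol and -2.4 kcal/mol; this step is among those counted and lies inside that span. Given a further step of the class, the class's rule gives its reaction energy at ωB97M-V/def2-TZVP as the one at B3LYP-D3(BJ)/def2-SVP less 3.8 kcal/mol, with a margin of 2.2 kcal/mol (how far the span above reaches from its median); that margin is on the change of level alone. This step by the rule: -33.4 kcal/mol less 3.8 kcal/mol comes to -37.2 kcal/mol; the value computed at ωB97M-V/def2-TZVP is -36.7 kcal/mol, 0.5 kcal/mol away, inside the margin.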